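`C[N+:8]([B-:7](F)(F)[CH2:4][C:6](c1ccco1)=[CH2:1])=[CH2:3]>>C[N:8]([B:7](F)F)[CH2:3][CH2:1][C:6](c1ccco1)=[CH2:4]`

`C[N+:8]([B-:7](F)(F)[CH2:4][C:6](c1ccc(F)cc1)=[CH2:1])=[CH2:3]>>C[N:8]([B:7](F)F)[CH2:3][CH2:1][C:6](c1ccc(F)cc1)=[CH2:4]`

One class holds both reactions shown: taken from left to right as drawn, either one is a transfer of the allyl group from boron to the imine carbon within the adduct of an allylborane with an imine, over a ring of six, giving an aminoborane.

The two reactions differ at one place: the 2-furyl member bears a 2-furyl group on C6 where the 4-fluorophenyl member bears a 4-fluorophenyl group. The left-hand side of each is one molecule in which N8 is bonded to B7, with a formal positive charge on N8 and a formal negative charge on B7. N8 is doubly bonded to the methylene carbon C3. B7 carries two fluorines and the allyl chain through C4. C4 is bonded to C6, and C6 is doubly bonded to the terminal carbon C1. The right-hand side of each is one aminoborane that carries neither formal charge.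

In both members the right-hand side has the new C1-C3 bond, which joins the two methylene carbons C1 and C3. The C4-B7 bond is gone. C6-C4 rises to a double bond, which makes C4 the terminal carbon of the right-hand side. C1-C6 drops to a single bond, and N8-C3 drops to a single bond.

On each side the changed group is bonded to C6, an atom whose bonds change. C6 stands next to C1 and C4, the carbon atoms of the new bond and of the bond that is gone. C3 and B7 lie further off from the group.

Which member has the lower, that is the more negative, reaction energy is said only for differences above 1.0 kcal/mol; gas phase and electronic energy are common to the four reaction energies; right-hand side less left-hand side, taken between the reactant and the product, each at its lowest located minimum: that is either member's reaction energy; structures are not part of the comparison: reactants and products are those optimised at B3LYP-D3(BJ)/def2-SVP for both levels.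

Taken at B3LYP-D3(BJ)/def2-SVP, the reaction energy is -23.4 kcal/mol in the 2-furyl member's case and -23.7 kcal/mol in the 4-fluorophenyl member's, 0.3 kcal/mol from each other: no lower member is named.

At ωB97M-V/def2-TZVP, -24.0 kcal/mol is computed as the reaction energy of the 2-furyl member, -25.3 kcal/mol as that of the 4-fluorophenyl member: the 4-fluorophenyl member is lower in reaction energy by 1.3 kcal/mol.

The difference, the 4-fluorophenyl member's reaction energy less the 2-furyl member's, is itself a reaction energy: that of a formal exchange, the 4-fluorophenyl member's reaction run forwards and the 2-furyl member's run backwards.

As the level changes, the 2-furyl member's reaction energy shifts by -0.6 kcal/mol, the 4-fluorophenyl member's by -1.6 kcal/mol; that takes the difference from -0.3 kcal/mol to -1.3 kcal/mol: a change of 1.0 kcal/mol.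

In this class, where 182 pairs of 134 reactions are counted, 0.6 kcal/mol is the median size of a difference's change, 0.6 kcal/mol that of a reaction energy's shift; in eight pairs out of ten the change is 1.0 kcal/mol or less; for the 102 pairs that can be ranked at B3LYP-D3(BJ)/def2-SVP, the ranking at ωB97M-V/def2-TZVP is the same in 89, reversed in none and too close to call in 13; this pair was itself counted for the class.

On a further pair from this class, the difference at B3LYP-D3(BJ)/def2-SVP serves as the estimate at ωB97M-V/def2-TZVP, to within 1.0 kcal/mol eight times out of ten; the lower member stays the lower in 89 of 102 pairs that can be ranked; in this class one reaction energy alone shifts no more than a difference changes: 0.6 kcal/mol against 0.6 kcal/mol in the median; agreement between the two settings is counted; the accuracy of either level is a separate matter.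

Held against that rule, this pair's difference changes by 1.0 kcal/mol, within the rule's 1.0 kcal/mol; the call is too close at B3LYP-D3(BJ)/def2-SVP; at ωB97M-V/def2-TZVP the lower reaction energy belongs to the 4-fluorophenyl member.

How often such an estimate holds was counted on some computed cases of the class; for further cases it may hold less often.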